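`CC(C)[C:8]#[N+:6][O-:2].C[C:9]([N+](=O)[O-])=[CH2:4]`

Which bonds have to be made and broken between C8, C4, O2 and C9 in `CC(C)[C:8]#[N+:6][O-:2].C[C:9]([N+](=O)[O-])=[CH2:4]>>CC(C)[C:8]1=[N:6][O:2][C@:9](C)([N+](=O)[O-])[CH2:4]1`? The step drawn here, read from left to right, is a 1,3-dipolar cycloaddition of a nitrile oxide to an alkene. You need two new bonds: C8-C4 forms and O2-C9 forms. Does any pair of bonded atoms come apart? As drawn, none does. What are the two molecules? The nitrile oxide `CC(C)[C:8]#[N+:6][O-:2]` carries an isopropyl group on C8. C8 is triple-bonded to N6, which bears a formal positive charge, and N6 holds O2, which bears a formal negative charge. The alkene `[CH2:4]=[C:9](C)[N+](=O)[O-]` has a double bond between C9 and its methylene end, C4, and C9 also carries a methyl group and a nitro group. What happens to the bonds already there? C8-N6 goes from triple to double, and C4-C9 drops to a single bond. And what do you get? The product `CC(C)[C:8]1=[N:6][O:2][C@:9](C)([N+](=O)[O-])[CH2:4]1` is a five-membered ring of C8, N6, O2, C9 and C4, with the formal charges on N6 and O2 gone. C9 now holds four different partners, O2, C4, the methyl group and the nitro group, and is drawn as a stereocentre.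

The barriers told here are electronic energies, all at B3LYP-D3(BJ)/def2-SVP; the geometries are those optimised in the gas phase, and a solvent model enters by single-point energies on them; as its zero a barrier has the separated molecules. This step's barrier stands at 4.9 kcal/mol in the gas phase and at 5.9 kcal/mol in a conductor-like polarizable continuum model of acetonitrile: the change of medium shifts the barrier by +1.0 kcal/mol. Across the 1,540 steps counted in this class, the median shift of the barrier is +1.6 kcal/mol; eight of ten lie between +0.8 kcal/mol and +3.0 kcal/mol; this step is one of the counted; it lies within that span. Turning to a further step of this class, to get the barrier in the conductor-like model of acetonitrile, add 1.6 kcal/mol to the one in the gas phase, plus or minus 1.4 kcal/mol, the farthest that the span runs from its median; such a margin leaves the continuum model's own error aside; more than half of the median shift is margin here (1.4 kcal/mol of 1.6 kcal/mol): the direction carries to a further step, the size much less so. Worked through for this step, 4.9 kcal/mol plus 1.6 kcal/mol equals 6.5 kcal/mol, while the conductor-like model of acetonitrile gives 5.9 kcal/mol, so that 0.6 kcal/mol lies between the two, inside the margin; had nothing been added, 1.0 kcal/mol would lie between the two.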